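`Cl[c:2]1o[cH:4][cH:7][cH:1]1.C/[CH:6]=[CH:5]/C#N>>C[C@@H:6]1[C@@H:4]2O[C@@:2](Cl)([CH:1]=[CH:7]2)[C@H:5]1C#N`

`CO[c:2]1o[cH:4][cH:7][cH:1]1.C/[CH:6]=[CH:5]/C#N>>CO[C@@:2]12O[C@@H:4]([CH:7]=[CH:1]1)[C@H:6](C)[C@H:5]2C#N`

As drawn, from left to right, either reaction is a Diels-Alder reaction.

The single change: the chloro member has a chlorine atom on C2 of the furan ring, and the methoxy member has a methoxy group on that same carbon. Nothing else differs between the two reactant pairs. Note for later: the furan is a five-membered ring running C2, the ring oxygen, C4, C7, C1 and back to C2, with double bonds drawn between C2 and C1 and between C7 and C4. Its diene is the carbon stretch C2, C1, C7, C4, with C2 and C4 as the two ends. The partner in both members is one alkene, with C5 and C6 joined by a double bond, a cyano group on C5 and a methyl group on C6.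

Two bonds form in either reaction: C2-C5 forms and C4-C6 forms. No bond is drawn as breaking. Within the drawn skeleton, C2-C1 drops to a single bond, C7-C4 drops to a single bond, C5-C6 drops to a single bond, and C1-C7 rises to a double bond. The changed group therefore sits directly on a reacting atom, one that gains a bond. Each product is a bicycle: a six-membered carbon ring C2, C1, C7, C4, C6, C5, with the oxygen bridging C2 and C4.

The two barriers have one kind of zero: the separated molecules; one set of geometries, from B3LYP-D3(BJ)/def2-SVP, serves both levels; every barrier below is an electronic energy in the gas phase; no lower barrier is named where the two lie within 1.0 kcal/mol. The barriers at M06-2X/def2-TZVP are 21.2 kcal/mol for the chloro member and 18.2 kcal/mol for the methoxy member: the two lie 3.0 kcal/mol apart, and the methoxy member has the lower barrier. At ωB97M-V/def2-TZVP one finds a barrier of 20.6 kcal/mol for the chloro member and of 17.7 kcal/mol for the methoxy member; between the two lies a gap of 2.9 kcal/mol, the methoxy member being the lower. From M06-2X/def2-TZVP to ωB97M-V/def2-TZVP the chloro member's barrier moves by -0.6 kcal/mol and the methoxy member's by -0.5 kcal/mol; the gap, the methoxy member's barrier less the chloro member's, goes from -3.0 kcal/mol to -2.9 kcal/mol: a move of 0.1 kcal/mol. Taking the counted pairs of the class together, 3,577 pairs of 3,821 reactions, barriers move by 0.8 kcal/mol in the median, gaps by 0.2 kcal/mol, each taken without its sign; in eight of ten pairs the gap moves by 0.3 kcal/mol at most; of the 1,957 pairs whose gap is called at M06-2X/def2-TZVP, the order is kept at ωB97M-V/def2-TZVP by 1,832, turned round by none and too close to call for 125; the count holds this pair too. As for a further pair of this class, the gap at M06-2X/def2-TZVP carries over to ωB97M-V/def2-TZVP as it is, within 0.3 kcal/mol in eight cases of ten; a single barrier is another matter: its median move, 0.8 kcal/mol, is at least twice the gap's, 0.2 kcal/mol; the 0.3 kcal/mol comes from the spread of the gaps' moves and holds nothing of the error of either level. Here the gap moves by 0.1 kcal/mol and so lies within the 0.3 kcal/mol that eight of ten keep; the methoxy member has the lower barrier at M06-2X/def2-TZVP and at ωB97M-V/def2-TZVP alike: the order holds.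

How often such an estimate holds was counted on some computed cases of the class; for further cases it may hold less often.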